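The forecaster's first thought on seeing this drawing was of the ring at its right-hand end: `CC(C)(C)[C:1]#[N+:7][N-:3]C.C[C:6]#[CH:4]>>CC(C)(C)[c:1]1[n:7][n:3](C)[cH:4][c:6]1C`.

The step drawn here, read from left to right, is a 1,3-dipolar cycloaddition of a nitrile imine to an alkyne. Partner A is `C[N-:3][N+:7]#[C:1]C(C)(C)C`, which bears C1, N3 and N7, and partner B is `[CH:4]#[C:6]C`, which bears C4 and C6. Partner A carries a tert-butyl group on C1 and a methyl group on N3, with N7 between them. Partner B is a short chain: a methyl group sits on C6, and C4 carries a hydrogen at the end of the triple bond. On the right of the arrow, C1 is bonded to C6 and N3 to C4, so a five-membered ring closes from C1, N7, N3, C4 and C6. Two bonds form, C1-C6 and N3-C4. In the product the tert-butyl group and the methyl group from partner B stand on neighbouring ring atoms.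

The forecaster reasoned that closing a pyrazole ring would be strongly exothermic. The forecaster concluded that the transition state should lie early. Both new bonds should still be long at that point. The forecaster judged C1 to be the softer and more reactive end of partner A. The forecaster reasoned that overlap should be better at that end, and that C1-C6 should be the more advanced of the two new bonds. The tert-butyl group on C1 would face the methyl group on C6, and that should push C1-C6 out somewhat. The forecaster expected N3-C4 to lag behind all the same. The forecaster expected the carbon-carbon distance to be the shorter of the two. The forecaster assumed that the methyl group on C6 would do nothing to activate partner B. The tert-butyl group should add a little to the barrier as well, on top of what an unactivated alkyne would need.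

Now for the structure that the calculation optimised, starting with the carbon-carbon contact. The saddle point has a C1-C6 distance of 2.44 Å at the transition state. The forecast of 2.25 Å for C1-C6 proved 0.19 Å too short. On the nitrogen side the optimised structure has an N3-C4 distance of 2.31 Å. The forecast of 2.45 Å for N3-C4 proved 0.14 Å too long, which counts as a hit. The forecast that the carbon-carbon distance would be the shorter of the two does not hold: N3-C4 is the shorter. For scale, the path ends with a C1-C6 distance of 1.43 Å at the product end of the path and an N3-C4 distance of 1.36 Å.

Distances alone leave a chemist wanting a second measure. How far have the bonds come? The charges are IAO charges and the bond orders are of Wiberg's kind, in the IAO basis, at B3LYP-D3(BJ)/def2-SVP. The saddle point carries a bond order of 0.21 for C1-C6 at the transition state and a bond order of 0.22 for N3-C4. The two triple bonds of the partners show a bond order of 2.09 for C1-N7 and a bond order of 2.63 for C6-C4. C1-C6 has made 16% of its change in bond order, and N3-C4 has made 17% of its change in bond order. On average the two forming bonds stand at 17% of their change in bond order. The blind forecast that the transition state would be early holds: the transition state is early.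

Next, the two new bonds set against each other. The bond order of C1-C6 at the transition state, 0.21, and that of N3-C4, 0.22, are about the same. N3-C4 and C1-C6 are about equally far along at the transition state, and the calculation gives a synchronicity of 1.00 at the transition state. The path runs in one stage, and along the path N3-C4 and C1-C6 change together.

Charge is the next thing to ask about. Across the pair, partner A has given up 0.06 e of charge at the transition state, and partner B has taken up 0.06 e of charge at the transition state. The path opens with N3 with a charge of -0.29 e at the reactant end of the path and arrives at N3 with a charge of -0.20 e at the transition state.

That leaves the energy, the number anyone planning this reaction would want. The level is ωB97M-V/def2-TZVP//B3LYP-D3(BJ)/def2-SVP in the gas phase, the energies are given in electronic energy and a barrier is counted from the complex of the two partners, unless something else is named. The full step carries a reaction energy that comes to -104.5 kcal/mol between the minima at the two ends of the path, in electronic energy at ωB97M-V/def2-TZVP//B3LYP-D3(BJ)/def2-SVP in the gas phase. The climb to the saddle point comes out as a barrier of 14.5 kcal/mol above the complex of the two partners, in electronic energy at ωB97M-V/def2-TZVP//B3LYP-D3(BJ)/def2-SVP in the gas phase. The blind forecast of 14.0 kcal/mol for the barrier in electronic energy above the complex of the two partners at ωB97M-V/def2-TZVP//B3LYP-D3(BJ)/def2-SVP in the gas phase proved 0.5 kcal/mol too low, which counts as a hit.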